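A: The step as drawn is `c1(OC[CH:8]=[CH2:7])c(ccc([c:3]1)-c1cc(C)c(/C=C2/C(=O)NC(N2)=S)o1)C(O)=O>>N1/C(C(=O)NC1=S)=C\c1oc(-c2ccc(c3[c:3]2[C@H:8](CO3)[CH2:7])C(=O)O)cc1C`. C3 is a ring carbon with no hydrogen on it, and it lies between the carbon bearing the furan ring and the carbon bearing the allyloxy oxygen. The next ring carbon along carries the carboxylic acid. C8 is the internal alkene carbon of the allyl group, and C7 is its terminal methylene.

B: Which bonds change?

A: C8-C3 forms, and C7-C8 turns into a single bond. In the product C7 is a methylene carbon with the unpaired electron.

A: As drawn, the step is a closure of a five-membered ring by an aryl radical onto an allyl group.

B: What would one expect from the structures alone?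

A: The forecaster judged the aryl radical to be very reactive. It reasoned that trading the weak alkene pi bond for a new carbon-carbon single bond should release much energy, so the transition state should be early. The forecaster thought the short tether of oxygen and methylene should add some energy to the barrier. An early transition state would have a long forming bond, but the tether should pull the atoms together somewhat.

B: How long is the forming bond at the saddle point?

A: The optimised structures have C8-C3 measuring 2.34 Å at the transition state and a C8-C3 distance of 1.52 Å at the path's end. For the forming bond, the blind guess of 2.25 Å for C8-C3 in the transition state is 0.09 Å shorter than the calculated value.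

B: And the alkene bond?

A: Across the three structures, the calculation returns C7-C8 measuring 1.32 Å at the reactant end, a C7-C8 distance of 1.34 Å at the transition state and a C7-C8 distance of 1.49 Å at the product end of the path.

B: How large is the barrier?

A: Gas-phase electronic energy is meant, counted from the starting minimum. The origin of both geometries and energies is the neural network potential OrbMol v2. The computation yields a 3.0 kcal/mol barrier. The blind forecast of 5.0 kcal/mol for the barrier lies 2.0 kcal/mol over the calculated value. The path was traced from a single starting conformer.

B: Where does the step come out?

A: Its balance is a -34.5 kcal/mol reaction energy, from one end of the path to the other. The potential approximates ωB97M-V with def2-TZVPD.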